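`CC[CH:7]([OH:1])[CH2:6]C.[O:3]=[NH:4]`

N4-C6 and O3-H1 have to be made, and C6-C7 and H1-O1 have to be broken, in the reaction `CC[CH:7]([OH:1])[CH2:6]C.[O:3]=[NH:4]>>CC[CH:7]=[O:1].C[CH2:6][NH:4][OH:3]`. On the left stand two molecules. In `CC[CH:7]([OH:1])[CH2:6]C` the carbon C7 carries the hydroxyl oxygen O1, O1 carries H1, and C7 is joined to the methylene carbon C6, which bears a methyl group. C7 bears an ethyl group as well. In `[O:3]=[NH:4]` the oxygen O3 is double-bonded to N4, and N4 carries one hydrogen. On the right stand `CC[CH:7]=[O:1]`, which keeps C7 and O1, and `C[CH2:6][NH:4][OH:3]`, in which the ethyl group built on C6 stands on N4 and the former H1 stands on O3.

Which atoms change partners? C6 leaves C7 and ends on N4. H1 leaves O1 and ends on O3.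

Which bonds change their order in the drawing? C7-O1 rises to a double bond, and N4-O3 drops to a single bond.

How many atoms take part in the ring of the transition state? Going from C7 to C6, on to N4, O3 and H1, then to O1 and back to C7 passes six atoms, and the reacting atoms form a ring of six atoms.

To follow the path, the terms have to be fixed. What follows is electronic energy at B3LYP-D3(BJ)/def2-SVP in the gas phase wherever nothing else is named, with each barrier counted from the complex of the two partners. Bond orders are Wiberg bond orders in the IAO basis. Where do the atoms of the ring stand at the opening of the stretch? 1% into the stretch of the path in which the bonds change, the electronic energy at B3LYP-D3(BJ)/def2-SVP in the gas phase stands at 21.6 kcal/mol above the complex of the two partners; N4-C6 is 2.50 Å long (bond order 0.05), O3-H1 is 1.75 Å long (0.07), C6-C7 is 1.70 Å long (0.92), H1-O1 is 0.97 Å long (0.80).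

Next the eye goes to the saddle point. Where does the transition state lie? The transition state lies at 51% of the stretch of the path in which the bonds change, and judged by how far the bond changes have come, the transition state is central.

How high is the climb to it? The calculation gives a barrier of 54.7 kcal/mol in electronic energy above the complex of the two partners at B3LYP-D3(BJ)/def2-SVP in the gas phase. Beside it stands a barrier of 65.9 kcal/mol in electronic energy above the complex of the two partners at ωB97M-V/def2-TZVP//B3LYP-D3(BJ)/def2-SVP in the gas phase.

What is there to see in the ring at that point? Look at C6, with its old bond to C7 and its new one to N4, and at H1, with its old bond to O1 and its new one to O3. 51% into the stretch of the path in which the bonds change, the electronic energy at B3LYP-D3(BJ)/def2-SVP in the gas phase stands at 54.7 kcal/mol above the complex of the two partners; N4-C6 is 2.23 Å long (bond order 0.43), O3-H1 is 1.29 Å long (0.35), C6-C7 is 2.27 Å long (0.36), H1-O1 is 1.12 Å long (0.51). The point at 51% of that stretch is not the path's end: its energy stands 77.5 kcal/mol above the minimum at the product end of the path. The path as a whole has a reaction energy of -22.8 kcal/mol in electronic energy between the minima at the two ends of the path at B3LYP-D3(BJ)/def2-SVP in the gas phase.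

How do the four bonds compare at the transition state? N4-C6, O3-H1 and H1-O1 are about equally far along at the transition state, and C6-C7 is further along than N4-C6 at the transition state. At the transition state, O3-H1 is less advanced than C6-C7, and C6-C7 is further along than H1-O1 at the transition state.

And along the stretch, do the bonds change together or one after the other? C6-C7 reaches half of its change at 44% of the stretch of the path in which the bonds change, and N4-C6 reaches half of its change at 54% of that stretch. O3-H1 reaches half of its change at 53% of that stretch, and H1-O1 reaches half of its change at 53% of that stretch.

How many stages does the path hold? Along the path the bonds change in one stage.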